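The reaction as drawn, `[CH:9]#[N+:5][CH2-:7].C[Se][CH:1]=[CH2:3]>>C[Se][C@H:1]1[CH2:7][N:5]=[CH:9][CH2:3]1`, puts a methylselanyl group on C1 of the alkene and leaves C3 a methylene end with no substituent. As drawn, from left to right, this step is a 1,3-dipolar cycloaddition of a nitrile ylide to an alkene. In the ylide `[CH:9]#[N+:5][CH2-:7]`, the terminal carbon C9 bears one hydrogen and is joined by a triple bond to N5, which carries the positive formal charge. N5 is also bonded to C7, a methylene carbon that carries the negative formal charge. The alkene is `[CH2:3]=[CH:1][Se]C`, with selenium bonded directly to the reacting carbon C1. Two bonds form: C9-C3 joins the methine end of the ylide to the methylene end of the alkene, and C7-C1 joins the methylene carbon of the ylide to the carbon bearing selenium. C3-C1 drops to a single bond. The product `C[Se][C@@H:1]1[CH2:3][CH:9]=[N:5][CH2:7]1` is a neutral five-membered ring with a carbon-nitrogen double bond between N5 and C9, and C1 bears one hydrogen and the methylselanyl group. In this class two molecules meet at the saddle point; its barriers here are measured from the separated molecules, at B3LYP-D3(BJ)/def2-SVP, on that level's own geometries and harmonic frequencies, each gas ideal at 1 atm, 298.15 K. A free energy of activation holds more than the electronic barrier: the changes in zero-point energy and thermal enthalpy, and the entropy change times minus the temperature. +12.5 kcal/mol: that is the correction of this step, whose barrier is 4.3 kcal/mol in electronic energy and 16.8 kcal/mol in free energy. +11.7 kcal/mol is the entropy term by itself: where two molecules moved and turned freely, one unit does so at the saddle point, and the rest has become vibration. The class is counted over 250 steps: their median correction is +13.2 kcal/mol, and four in five of them fall between +12.6 kcal/mol and +13.9 kcal/mol; the step told here lies under that range. With only the electronic barrier of a further step in hand: add 13.2 kcal/mol, keep 0.7 kcal/mol as margin; at least four of five counted steps lay inside. The rule's answer for this step is 17.5 kcal/mol, the calculated barrier 16.8 kcal/mol; they part by 0.7 kcal/mol: inside the margin; the margin is the greater distance from the median to an end of the range, so a step past the end nearer the median may still fall inside it.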